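Follow the reaction drawn below from its reactant end to its product end, and state where the transition state lies and how high the barrier is.

The answer starts at the reactant end of the path, with the two partners of the drawn reaction, `CC[C:9]#[N+:5][CH2-:3].CCOC(=O)[C:6]#[CH:4]>>CCOC(=O)[C:6]1=[CH:4][CH2:3][N:5]=[C:9]1CC`. As drawn, from left to right, this step is a 1,3-dipolar cycloaddition of a nitrile ylide to an alkyne.

In the left-hand molecule, C3 is a methylene end with a formal negative charge. It is bonded to N5, which bears a formal positive charge, and N5 is joined by a triple bond to C9, which carries an ethyl group. In the right-hand molecule, C4 carries one hydrogen, C6 carries the ester group, and C6-C4 is a triple bond.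

Two bonds form, C9-C6 and C3-C4. Each new bond joins an atom of the left-hand molecule to an atom of the right-hand one: C9 to C6, and C3 to C4. The drawn product holds a five-membered ring with one nitrogen in it. Going round that ring one meets N5, C3, C4, C6 and C9, and C9 is bonded back to N5. The left-hand molecule brings C3, N5 and C9 into the ring, and the right-hand molecule brings C4 and C6. In the ring, C6-C4 is drawn as a double bond, and so is N5-C9. The formal charges on C3 and N5 are gone from the drawn product. The ester group stays on C6 and the ethyl group stays on C9, so these two groups end up on neighbouring ring atoms.

The path can now be followed by its energy and by its bonds. Unless something else is named, an energy here is an electronic energy at B3LYP-D3(BJ)/def2-SVP in the gas phase and a barrier is counted from the complex of the two partners. By bond order is meant the Wiberg bond order in the IAO basis, by charge the IAO charge.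

The atoms to look at are C9 and C6, and C3 and C4. In the calculation, 1% of the way along the stretch of the path in which the bonds change, the electronic energy at B3LYP-D3(BJ)/def2-SVP in the gas phase lies 2.6 kcal/mol above the complex of the two partners; C9-C6 measures 2.73 Å (bond order 0.05), C3-C4 measures 2.86 Å (0.07).

Where does the transition state lie? The transition state is reached at 25% of the stretch of the path in which the bonds change.

How high is the barrier? Along this path the calculation gives a 4.3 kcal/mol barrier in electronic energy above the complex of the two partners at B3LYP-D3(BJ)/def2-SVP in the gas phase. Beside it stands a 5.5 kcal/mol barrier in electronic energy above the complex of the two partners at ωB97M-V/def2-TZVP//B3LYP-D3(BJ)/def2-SVP in the gas phase.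

How far have the two forming bonds come at the transition state? Early or late is judged here by the bond orders: on average the two forming bonds have come 16% of their way at the transition state (early under 40%, late over 60%), which makes it early; the place on the way, in per cent of the stretch, is a second measure.

The path runs in one stage.

The bonds to look at again are C9-C6 and C3-C4, the two that close the ring. On the computed path, 73% of the way along the stretch of the path in which the bonds change, the electronic energy at B3LYP-D3(BJ)/def2-SVP in the gas phase lies 38.5 kcal/mol below the complex of the two partners; C9-C6 measures 2.04 Å (bond order 0.67), C3-C4 measures 1.68 Å (0.91). The point at 73% of that stretch is not the path's end: its energy stands 55.5 kcal/mol above the minimum at the product end of the path. The computed step has a reaction energy of -94.0 kcal/mol in electronic energy between the minima at the two ends of the path at B3LYP-D3(BJ)/def2-SVP in the gas phase.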